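`CO[c:5]1c(=O)o[cH:4][cH:9][cH:1]1.CO[C:8]#[C:6]C`

Start with the groups on the reacting atoms. In the pyrone ring, C5 carries a methoxy group and is bonded to the carbonyl carbon, while C4 carries a hydrogen and is bonded to the ring oxygen. In the alkyne, C8 carries a methoxy group and C6 carries a methyl group. The step as drawn is `CO[c:5]1c(=O)o[cH:4][cH:9][cH:1]1.CO[C:8]#[C:6]C>>CO[C@:5]12C(=O)O[C@H:4]([CH:9]=[CH:1]1)[C:8](OC)=[C:6]2C`. The step drawn here, read from left to right, is a Diels-Alder reaction of a 2-pyrone with an alkyne. Two bonds form, C5-C6 and C4-C8. In the ring, C1-C9 rises to a double bond, and C5-C1 and C9-C4 each drop to a single bond, while in the alkyne, C6-C8 drops from a triple to a double bond.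

The forecaster reasoned that the carbonyl and the ring oxygen would make the pyrone a moderately electron-poor diene, and that the methoxy group on C5 would push density back in. The forecaster judged the alkyne electron-rich. It reasoned that this pairing would be only mildly matched, and that an alkyne would be less polarizable than an alkene. It expected a further cost from the loss of the pyrone's cyclic conjugation. For the overall energy change, the forecaster reasoned that two new carbon-carbon bonds would replace one alkyne pi bond and one diene pi bond. The forecaster expected the lost delocalization and the bicyclic bridge to take some of that gain back. It concluded that the step would be clearly exothermic.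

What follows is electronic energy at ωB97M-V/def2-TZVP on geometries from B3LYP-D3(BJ)/def2-SVP in the gas phase wherever nothing else is named, with each barrier counted from the separated molecules. The calculation finds a barrier of 20.6 kcal/mol in electronic energy above the separated molecules at ωB97M-V/def2-TZVP//B3LYP-D3(BJ)/def2-SVP in the gas phase. The blind forecast of 28.0 kcal/mol for the barrier in electronic energy above the separated molecules at ωB97M-V/def2-TZVP//B3LYP-D3(BJ)/def2-SVP in the gas phase lies 7.4 kcal/mol over the calculated value.

Zero-point energy is the vibrational energy that a molecule keeps even at absolute zero. Counting that term, the same saddle point comes to a barrier of 21.0 kcal/mol in electronic energy with zero-point energy above the separated molecules at ωB97M-V/def2-TZVP//B3LYP-D3(BJ)/def2-SVP in the gas phase. Enthalpy comes next, with a barrier of 20.6 kcal/mol in enthalpy above the separated molecules at ωB97M-V/def2-TZVP//B3LYP-D3(BJ)/def2-SVP in the gas phase. The first free-energy figure is a barrier of 34.6 kcal/mol in free energy (harmonic, 1 atm) above the separated molecules at ωB97M-V/def2-TZVP//B3LYP-D3(BJ)/def2-SVP in the gas phase. Going from electronic energy to free energy (harmonic, 1 atm) at B3LYP-D3(BJ)/def2-SVP in the gas phase raises the barrier, counted from the separated molecules, by 14.0 kcal/mol. Treating the low modes differently gives a barrier of 34.9 kcal/mol in free energy (low modes after Grimme, 1 atm) above the separated molecules at ωB97M-V/def2-TZVP//B3LYP-D3(BJ)/def2-SVP in the gas phase. A change of standard state brings a barrier of 32.7 kcal/mol in free energy (harmonic, 1 M) above the separated molecules at ωB97M-V/def2-TZVP//B3LYP-D3(BJ)/def2-SVP in the gas phase. With both changes in place, the figure is a barrier of 33.0 kcal/mol in free energy (low modes after Grimme, 1 M) above the separated molecules at ωB97M-V/def2-TZVP//B3LYP-D3(BJ)/def2-SVP in the gas phase.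

The step has a reaction energy of -30.1 kcal/mol in electronic energy between the minima at the two ends of the path at B3LYP-D3(BJ)/def2-SVP in the gas phase. The path has a reaction energy of -36.6 kcal/mol in electronic energy between the minima at the two ends of the path at ωB97M-V/def2-TZVP//B3LYP-D3(BJ)/def2-SVP in the gas phase. The two sides show a reaction energy of -42.9 kcal/mol in electronic energy between the separate, relaxed molecules of the two sides at ωB97M-V/def2-TZVP//B3LYP-D3(BJ)/def2-SVP in the gas phase. The blind forecast of -30.0 kcal/mol for the reaction energy in electronic energy between the separate, relaxed molecules of the two sides at ωB97M-V/def2-TZVP//B3LYP-D3(BJ)/def2-SVP in the gas phase lies 12.9 kcal/mol over the calculated value.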